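Which barrier and which reaction energy do B3LYP-D3(BJ)/def2-SVP, M06-2X/def2-TZVP and ωB97M-V/def2-TZVP give for the step `[H]/N=[C:9](N)/[N:7]=[C:5](/C)[O:3]N>>C[C:5]#[N:7].[H]/N=[C:9](\N)[O:3]N`?

Start with the reactant as drawn. C5 carries a methyl group and O3, and it is doubly bonded to N7. O3 in turn carries an amino group. N7 links on to C9, which bears a second amino group and a doubly bonded nitrogen with one hydrogen on it. On the product side, C5 and N7 stand as acetonitrile with the methyl group, and C9 now holds O3 in place of N7. Reading the two sides against each other, C9-O3 forms, C9-N7 breaks and C5-O3 breaks, so one bond forms and two break, while C5-N7, drawn double on the left, is drawn triple on the right. All four changes belong to one step with one saddle point. At the saddle point the reacting atoms form a ring of four atoms.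

The saddle point and the minima on both sides were optimised at B3LYP-D3(BJ)/def2-SVP in the gas phase; the two other levels are single points on those structures. How high is the barrier at the level of the optimisation? What reaction energy goes with it? And what do the two single-point levels give for the same two quantities?

Unless something else is named, an energy here is an electronic energy at B3LYP-D3(BJ)/def2-SVP in the gas phase, and a barrier is counted from the minimum at the reactant end of the path. For this step the calculation gives a 65.3 kcal/mol barrier in electronic energy above the minimum at the reactant end of the path at B3LYP-D3(BJ)/def2-SVP in the gas phase. The whole step comes to a reaction energy of -1.8 kcal/mol in electronic energy between the minima at the two ends of the path at B3LYP-D3(BJ)/def2-SVP in the gas phase.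

Now the single points. The first set places the step at a 67.5 kcal/mol barrier in electronic energy above the minimum at the reactant end of the path at M06-2X/def2-TZVP//B3LYP-D3(BJ)/def2-SVP in the gas phase. It also yields a reaction energy of -5.7 kcal/mol in electronic energy between the minima at the two ends of the path at M06-2X/def2-TZVP//B3LYP-D3(BJ)/def2-SVP in the gas phase. Going from B3LYP-D3(BJ)/def2-SVP to M06-2X/def2-TZVP//B3LYP-D3(BJ)/def2-SVP, in electronic energy in the gas phase, raises the barrier, counted from the minimum at the reactant end of the path, by 2.2 kcal/mol.

One set of single points remains. It gives a 65.8 kcal/mol barrier in electronic energy above the minimum at the reactant end of the path at ωB97M-V/def2-TZVP//B3LYP-D3(BJ)/def2-SVP in the gas phase. For the whole step it yields a reaction energy of -5.0 kcal/mol in electronic energy between the minima at the two ends of the path at ωB97M-V/def2-TZVP//B3LYP-D3(BJ)/def2-SVP in the gas phase. Going from B3LYP-D3(BJ)/def2-SVP to ωB97M-V/def2-TZVP//B3LYP-D3(BJ)/def2-SVP, in electronic energy in the gas phase, moves the barrier, counted from the minimum at the reactant end of the path, by 0.5 kcal/mol, which counts as about the same.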